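A: Let us begin with the bonds that form and break, and with the step itself: `[RhH2+:5]<-1<-2(<-[CH:3](=[CH2:4]1)[C@H]([C@@H](CN)O)[OH:6])(<-[P:1](C(C)C)(C(C)C)CC[P:8]2(C(C)C)C(C)C)<-[OH:7]C>>[RhH+:5]<-1(<-[OH:7]C)(<-[P:1](C(C)C)(CC[P:8]1(C(C)C)C(C)C)C(C)C)[C@@H:3]([CH3:4])[C@@H]([OH:6])[C@H](O)CN`

B: C4-H5 forms, and Rh5-H5 and Rh5-C4 pass into an agostic contact.

A: What kind of event is that?

B: What happens here is a hydride shift from a cationic rhodium dihydride to the end carbon of a bound alkene.

A: How do I read the drawing?

B: An arrow shows a ligand atom that lends electrons to the metal, and arrows from neighbouring carbons stand together for one side-on hold.

A: And where do the figures come from?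

B: A neural network potential named OrbMol v2 gave both energies and geometries.

A: What sits on the metal?

B: The ligands on Rh5 at the start include bis(diisopropylphosphino)ethane and methanol. Beside these, the alkene C3-C4 sits side-on, and a further hydride stays on Rh5 from start to end. C3 bears a chain with O6 as a hydroxyl group on its first carbon, then a carbon with a hydroxyl group and an aminomethyl group.

A: And what becomes of the alkene carbons?

B: C3 ends as an alkyl carbon on Rh5, and C4 ends as a methyl group that includes H5.

A: Now the open questions. Does the alkene have to turn first?

B: At the start the alkene is already lined up with the bond from Rh5 to H5.

A: How many ligand arrangements were computed?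

B: One arrangement of the ligands was computed.

A: Is a counterion present?

B: The system carries one positive charge overall, and no counterion was included.

A: Does the methanol touch the chain?

B: H7···O6 stays at 1.7 Å throughout.

A: Is the final drawing complete around the metal?

B: The drawing omits it, but at the end H5 and C4 are still held by Rh5, an agostic contact.

A: Take the shape along the path, starting from H5 on the metal.

B: Rh5-H5 is 1.58 Å before the step, 1.61 Å in the transition state and 1.83 Å after the step. Rh5-C4 runs from 2.28 Å before the step to 2.24 Å in the transition structure and to 2.31 Å after the step.

A: And the new bond?

B: C4-H5 is 1.19 Å after the step. The saddle-point length of C4-H5 is left out, as the method fixes it less well.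

A: What happens in the alkene unit?

B: C3-C4 stands at 1.42 Å at the saddle, against 1.38 Å before the step and 1.49 Å after the step. Rh5-C3 moves from 2.17 Å at the transition state to 2.08 Å after the step.

A: And at phosphorus?

B: Rh5-P1 goes from 2.41 Å through 2.37 Å in the transition structure to 2.28 Å. Rh5-P8 stands at 2.32 Å at the saddle, against 2.28 Å before the step and 2.37 Å after the step.

A: How does the angle at the metal move?

B: At the transition state the angle C3-Rh5-H5 comes to about 85°; it is about 100° before the step and 70° after the step.

A: What level stands behind the energies?

B: OrbMol v2 approximates ωB97M-V/def2-TZVPD; a small network trained at that level on similar steps corrected its electronic energies.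

A: On what scale do they stand?

B: Gas-phase electronic energy is meant, counted from the starting minimum.

A: What does the forward step cost?

B: The profile opens with a climb of 2.7 kcal/mol to the saddle point. The path started from one starting conformer.

A: And from the far side?

B: The profile gives 5.3 kcal/mol for the reverse step. The second minimum sits 2.6 kcal/mol below the first.

A: What care do these energies ask for?

B: One barrier of the step, forward or back, is near the error of the method. The electronic energies hold no zero-point energy, while a hydrogen moves in this step.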